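Bonds made and bonds broken, by their labels: that is where we begin, with the step written out as `COC(OC)[C:5]#[N+:7][N-:8]/[CH:6]=[N:2]/C>>COC(OC)[c:5]1[n:2](C)[cH:6][n:8][n:7]1`. Let us walk along the open chain: C5, N7, N8, C6, N2. C5 carries the carbon with the two methoxy groups, and N2 carries the methyl group. The drawing has a formal plus on N7 and a formal minus on N8, and the product on the right has no formal charges. C5-N2 forms, and that is the one new bond. The drawing marks no bond as breaking outright. The others change their drawn order. C5-N7 is drawn triple on the left and double on the right. C6-N2 drops to a single bond. N8-C6 rises to a double bond. The chain has five atoms, and its two ends join, so the product holds a five-membered ring.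

As drawn, from left to right, this step is a ring closure of an N-imidoyl nitrile imine to a 4H-1,2,4-triazole.

Now our questions. How high is the saddle point on the way to C5-N2? How does that height read in each kind of energy? From where do we count it? And where does the step lead?

We need a convention before any energy: the setting, unless another is named: electronic energy, ωB97M-V/def2-TZVP//B3LYP-D3(BJ)/def2-SVP, the gas phase, with a barrier measured from the reactant at its lowest located minimum. The calculation puts the saddle point at a barrier of 5.2 kcal/mol above the reactant at its lowest located minimum, in electronic energy at ωB97M-V/def2-TZVP//B3LYP-D3(BJ)/def2-SVP in the gas phase.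

One saddle point can carry several correct barriers, so let us go through the kinds of energy in turn. Zero-point energy comes in next, with a barrier of 4.7 kcal/mol above the reactant at its lowest located minimum, in electronic energy with zero-point energy at ωB97M-V/def2-TZVP//B3LYP-D3(BJ)/def2-SVP in the gas phase. Enthalpy brings a barrier of 4.2 kcal/mol above the reactant at its lowest located minimum, in enthalpy at ωB97M-V/def2-TZVP//B3LYP-D3(BJ)/def2-SVP in the gas phase. In harmonic free energy we find a barrier of 5.5 kcal/mol above the reactant at its lowest located minimum, in free energy (harmonic, 1 atm) at ωB97M-V/def2-TZVP//B3LYP-D3(BJ)/def2-SVP in the gas phase. With the low modes treated after Grimme, the climb stands at a barrier of 5.3 kcal/mol above the reactant at its lowest located minimum, in free energy (low modes after Grimme, 1 atm) at ωB97M-V/def2-TZVP//B3LYP-D3(BJ)/def2-SVP in the gas phase.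

There remains the standard state. The standard state is the reference concentration at which each species is taken when its free energy is quoted, and for dissolved species that is a fixed molarity. On the molar scale the harmonic treatment gives a barrier of 5.5 kcal/mol above the reactant at its lowest located minimum, in free energy (harmonic, 1 M) at ωB97M-V/def2-TZVP//B3LYP-D3(BJ)/def2-SVP in the gas phase. The Grimme treatment on that scale gives a barrier of 5.3 kcal/mol above the reactant at its lowest located minimum, in free energy (low modes after Grimme, 1 M) at ωB97M-V/def2-TZVP//B3LYP-D3(BJ)/def2-SVP in the gas phase.

From where do we count? One molecule reacts here, so the drawing has no separated partners to count from. The minimum at the reactant end of the path is a starting point of its own, and from it we have a barrier of 5.2 kcal/mol above the minimum at the reactant end of the path, in electronic energy at ωB97M-V/def2-TZVP//B3LYP-D3(BJ)/def2-SVP in the gas phase.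

Now to where the step leads. The step has a -64.8 kcal/mol reaction energy between the minima at the two ends of the path, in electronic energy at ωB97M-V/def2-TZVP//B3LYP-D3(BJ)/def2-SVP in the gas phase. We also note a -57.8 kcal/mol reaction energy between the minima at the two ends of the path, in electronic energy at B3LYP-D3(BJ)/def2-SVP in the gas phase.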